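Start with the groups on the reacting atoms, which you can read straight off the drawing: `CC(C)CC(C)(C)[S@H+:8][SiH2-:4]>>CC(C)CC(C)(C)[S:8][SiH3:4]`. As drawn, from left to right, this step is a shift of a hydrogen from sulfur to silicon in the Lewis adduct of a silylene with a single thiol molecule, the second half of the insertion into the S-H bond, computed in the gas phase. What sits on sulfur in the reactant? You find three partners on S8: H8, Si4 and a tertiary carbon, and that carbon carries two methyl groups and an isobutyl group. S8 also bears the formal positive charge. And what sits on silicon? Si4 carries two hydrogens, its bond to S8 and the formal negative charge, which leaves the molecule as a whole neutral. Which drawn bonds change? There are two, and you can name them: S8-H8 breaks and Si4-H8 forms. In the product, `CC(C)CC(C)(C)[S:8][SiH3:4]`, the new bond is Si4-H8. Silicon now bears three hydrogens, S8 has two neighbours, its tertiary carbon and Si4, and neither atom carries a formal charge. One level throughout, B3LYP-D3(BJ)/def2-SVP, geometries and harmonic frequencies included; 298.15 K, an ideal gas at 1 atm; in this class one molecule passes through the saddle point; each barrier is taken from the reactant at its lowest located minimum. The Gibbs free energy of activation is the electronic barrier plus the changes in zero-point energy and thermal enthalpy, plus the entropy term, which is minus the temperature times the change in entropy. This step shows 18.6 kcal/mol as electronic barrier and 16.3 kcal/mol in free energy, hence a correction of -2.3 kcal/mol. 141 steps counted for the class: a median correction of -2.2 kcal/mol, four in five between -2.8 kcal/mol and -1.7 kcal/mol; this step's correction lies inside that range. The electronic barrier of a further step, lowered by 2.2 kcal/mol, estimates the barrier in free energy; the margin, 0.6 kcal/mol, was enough for at least four in five counted steps. On this step the rule predicts 16.4 kcal/mol, the calculation finds 16.3 kcal/mol, 0.1 kcal/mol away, inside the margin.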